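Which bonds have to be made and broken between the labelled atoms of `COC[N:7]=[N+:3]=[N-:8].c1coc([C:1]#[CH:9])n1>>COC[n:7]1[n:3][n:8][c:1](-c2ncco2)[cH:9]1`?

As drawn, from left to right, this step is a 1,3-dipolar cycloaddition of an azide to an alkyne.

Two bonds have to be made, N7-C9 and N8-C1. The azide is `COC[N:7]=[N+:3]=[N-:8]`, methoxymethyl azide: a chain of three nitrogens, N7, N3 and N8, drawn with two double bonds, a formal positive charge on N3 and a formal negative charge on N8. N7, the end of the chain that is joined to carbon, carries the methoxymethyl group. The alkyne is `[CH:9]#[C:1]c1ncco1`, with the triple bond C9-C1: C9 is the terminal carbon and carries hydrogen, and C1 carries an oxazole ring through the ring carbon that stands between its oxygen and its nitrogen. No bond has to be broken outright: N7-N3, N3-N8 and C9-C1, multiple bonds in the reactants, are ring bonds of the product. That product, `COC[n:7]1[cH:9][c:1](-c2ncco2)[n:8][n:3]1`, has a new five-membered triazole ring, closed by N7-C9 and N8-C1, and the formal charges are gone; in it N7 bears the methoxymethyl group, C1 the oxazole ring and C9 hydrogen.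

B3LYP-D3(BJ)/def2-SVP, gas phase, for energies, geometries and harmonic frequencies alike; in this class two molecules meet at the saddle point, and both barriers count from the separated molecules. The zero-point energy is the vibrational energy left at absolute zero; the saddle point's share less the starting point's is added to the electronic barrier. The electronic barrier of this step, 13.2 kcal/mol, becomes 13.7 kcal/mol with zero-point energy: the correction amounts to +0.5 kcal/mol. 177 steps of the class are counted: their median correction is +0.7 kcal/mol, and four of five run from +0.5 kcal/mol to +0.9 kcal/mol; this step's correction lies at the lower end of that range. To estimate a further step of this class, add 0.7 kcal/mol to its electronic barrier and expect to be within 0.2 kcal/mol, as for at least four in five counted steps. Here: 13.2 kcal/mol plus 0.7 kcal/mol makes 13.9 kcal/mol, against 13.7 kcal/mol computed: 0.2 kcal/mol apart, inside the margin.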